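Notes on one step, starting from the groups as drawn: `CS[CH:4]=[C:8]=O.C1[CH:6]=[CH:5]1>>CS[C@@H:4]1[C:8](=O)[C@H:6]2C[C@@H:5]12`. The step drawn here, read from left to right, is a [2+2] cycloaddition of a ketene with an alkene to a cyclobutanone. The left side has two molecules, `CS[CH:4]=[C:8]=O` and `[CH:5]1=[CH:6]C1`. In the ketene, C4 carries one hydrogen and a methylthio group, and C8 is the carbon that carries the oxygen. The alkene is a three-membered carbon ring, and its double bond C6-C5 has one hydrogen on each carbon. The right side has one molecule, `CS[C@@H:4]1[C:8](=O)[C@H:6]2C[C@H:5]21`. It is a ketone with C8 as its carbonyl carbon, in a four-membered ring of C4, C8, C6 and C5. That ring shares C6-C5 with the three-membered ring. C4-C5 forms, a new bond from the sulfur-bearing carbon of the ketene to one alkene carbon. C8-C6 is the other new bond, and it joins the oxygen-bearing carbon to the second alkene carbon. C4-C8 drops to a single bond, and C6-C5 drops to a single bond too. The product is drawn with a defined configuration at C4, C6 and C5. Geometries, harmonic frequencies and energies are all computed at B3LYP-D3(BJ)/def2-SVP in the gas phase; the class is one in which two molecules become one; a reaction energy here is the product side's energy less the reactant side's, taken between the separate, relaxed molecules of the two sides; 298.15 K, every species an ideal gas at 1 atm. This step has an electronic reaction energy of -53.4 kcal/mol; in free energy it stands at -35.6 kcal/mol: a correction of +17.8 kcal/mol. By itself the entropy term is +14.1 kcal/mol: of two molecules' translation and rotation only one molecule's is left in the product; zero-point energy and thermal enthalpy make up the other +3.7 kcal/mol of the correction. For the 22,021 computed steps of whatever class in which two molecules become one, the largest with 28 non-hydrogen atoms, the correction has a median of +18.1 kcal/mol, and four in five lie between +16.1 kcal/mol and +19.7 kcal/mol; for a similar step of a class not counted here: add 18.1 kcal/mol to its electronic reaction energy; margin 2.0 kcal/mol. That count is mostly of cycloadditions, though, and a whole class of any kind can lie outside its margin, often at about 15 kcal/mol. In this class by itself 85 steps are counted: a median correction of +17.1 kcal/mol, with four in five from +16.0 kcal/mol to +18.3 kcal/mol; this step lies inside that range. To estimate the reaction energy in free energy of a further step of this class, add 17.1 kcal/mol to its electronic reaction energy and allow 1.2 kcal/mol (how far that range reaches from its median); what the margin covers is the correction's spread, not the error of a reaction energy. For this step the count of molecules alone leads to -35.3 kcal/mol, the calculation to -35.6 kcal/mol: a gap of 0.3 kcal/mol, inside the count's margin of 2.0 kcal/mol. By the class's median, -53.4 kcal/mol plus 17.1 kcal/mol, the estimate for this step is -36.3 kcal/mol: a gap of 0.7 kcal/mol to the computed -35.6 kcal/mol, inside the class's margin of 1.2 kcal/mol; here the coarser rule comes nearer.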